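Drawn out, the two starting materials are the same chain. In `C/[N:5]=[C:7](\O)[C:9](O)=[CH2:8]>>C[N:5]1[CH2:8][C:9](O)=[C:7]1O` an N-methyl imine nitrogen, N5, is doubly bonded to C7, which bears a hydroxy group. C7 is joined to C9, and C9 is doubly bonded to the terminal methylene carbon C8. The ring closes when C8-N5 forms, giving a ring of four atoms, and the ring double bond of the product is drawn between C7 and C9. The hydrogen member, `C/[N:5]=[C:7](\O)[CH:9]=[CH2:8]>>C[N:5]1[CH2:8][CH:9]=[C:7]1O`, has the same skeleton. The one change is the group on C9: a hydroxy group in `[CH2:8]=[C:9](O)/[C:7](O)=[N:5]/C`, a hydrogen in `[CH2:8]=[CH:9]/[C:7](O)=[N:5]/C`. C9 itself takes no new partner, but it stands directly next to C8, the carbon that does.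

From the structures alone, the forecaster reasoned that a hydroxy group on C9 would push electron density onto C8 and polarise the chain in the direction that helps closure. It reasoned further that the hydroxy group should sit more comfortably on the fully substituted ring double bond of the product, and that the transition state would share in that benefit. The forecaster thought that an internal contact between the hydroxy group and the nitrogen lone pair would have to be given up on folding, and that the two neighbouring hydroxy groups would get in each other's way in the ring. The forecaster judged these counterweights the weaker, and it expected the hydroxy member to close over the lower barrier by a small margin.

A word on the energies: what follows is electronic energy at ωB97M-V/def2-TZVP on geometries from B3LYP-D3(BJ)/def2-SVP in the gas phase wherever nothing else is named, with each barrier counted from the minimum at the reactant end of the path. For the two climbs, the calculation gives that the barrier in electronic energy above the minimum at the reactant end of the path at ωB97M-V/def2-TZVP//B3LYP-D3(BJ)/def2-SVP in the gas phase of the hydroxy member lies 9.8 kcal/mol above that of the hydrogen member. On the order of the two barriers: the blind forecast that the hydroxy member would have the lower barrier does not hold: the barrier in electronic energy above the minimum at the reactant end of the path at ωB97M-V/def2-TZVP//B3LYP-D3(BJ)/def2-SVP in the gas phase for the hydrogen member, 49.5 kcal/mol, is lower than that for the hydroxy member, 59.3 kcal/mol. On the size of the gap: the blind forecast of 2.0 kcal/mol for the gap by which the hydroxy member would lie below the other, both barriers taken in electronic energy above the minimum at the reactant end of the path at ωB97M-V/def2-TZVP//B3LYP-D3(BJ)/def2-SVP in the gas phase, came out 11.8 kcal/mol too large.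

The argument leaned on the product side, and there the calculation gives that the reaction energy in electronic energy between the minima at the two ends of the path at ωB97M-V/def2-TZVP//B3LYP-D3(BJ)/def2-SVP in the gas phase for the hydroxy member, 29.6 kcal/mol, is higher than that for the hydrogen member, 19.9 kcal/mol. At this level and between these minima, the guess that the hydroxy group would sit more comfortably in the product does not hold. As for where the saddle point lies along the path, the transition state is central in both members.

Next come the two atoms that join. On terms: by bond order is meant the Wiberg bond order in the IAO basis, by charge the IAO charge, at B3LYP-D3(BJ)/def2-SVP. At the carbon end, the calculation gives that the charge on C8 at the transition state of the hydroxy member, -0.17 e, is more negative than that at the transition state of the hydrogen member, -0.11 e. At the nitrogen end, the charge on N5 at the transition state of the hydrogen member, -0.29 e, and that at the transition state of the hydroxy member, -0.27 e, are about the same.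

Which charge on C8 goes with the lower barrier here?

In this pair the lower barrier in electronic energy above the minimum at the reactant end of the path at ωB97M-V/def2-TZVP//B3LYP-D3(BJ)/def2-SVP in the gas phase goes with the less negative charge on C8 at the transition state.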